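Student: Given `Fc1cccc([N:9]=[N+:4]=[N-:1])c1.CO[CH:6]=[CH2:2]>>CO[C@H:6]1[N:1]=[N:4][N:9](c2cccc(F)c2)[CH2:2]1`, which bonds have to be made and broken, and between which atoms?

Tutor: Two bonds have to be made, N9-C2 and N1-C6. As drawn, from left to right, this step is a 1,3-dipolar cycloaddition of an azide to an alkene. The azide `[N-:1]=[N+:4]=[N:9]c1cccc(F)c1` is a chain of three nitrogens, N9, N4 and N1, with a formal positive charge on N4 and a formal negative charge on N1. N9 carries a benzene ring with a fluorine meta to it. The alkene `[CH2:2]=[CH:6]OC` has two carbons: C6 bears a methoxy group and one hydrogen, and C2 is a methylene end. N9, the aryl-bearing end of the azide, bonds to the methylene end C2, and N1, the terminal nitrogen, bonds to the methoxy-bearing C6. N9-N4 drops to a single bond, and C2-C6 drops to a single bond. No bond breaks outright in the drawing. The product `CO[C@@H:6]1[CH2:2][N:9](c2cccc(F)c2)[N:4]=[N:1]1` has a five-membered ring of C6, N1, N4, N9 and C2, and it carries no formal charges.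

As its zero a barrier has the separated molecules; one level serves throughout, B3LYP-D3(BJ)/def2-SVP, and the energies are electronic; nothing was optimised in a solvent model: the gas-phase geometries are kept, and the energy in such a model is computed on them as they are. This step has a barrier of 18.3 kcal/mol in a conductor-like polarizable continuum model of acetonitrile and one of 16.5 kcal/mol in the SMD (solvation model based on density) continuum model of acetonitrile; the shift with the change of model is -1.8 kcal/mol. Across the 647 steps counted in this class, a median shift of -1.4 kcal/mol is found, and a span of -1.7 kcal/mol to -1.0 kcal/mol for eight of ten; this step belongs to those counted and lies below that span. Should a further step of the class come up, to get the barrier in the SMD model of acetonitrile, take 1.4 kcal/mol off the one in the conductor-like model of acetonitrile; the margin that goes with the estimate is 0.4 kcal/mol (so far does the span reach from its median); that margin is on the change of model alone. With this step's own numbers the rule reads 18.3 kcal/mol less 1.4 kcal/mol, or 16.9 kcal/mol; in the SMD model of acetonitrile the calculation finds 16.5 kcal/mol, so that 0.4 kcal/mol lies between the two, inside the margin; with nothing taken off the gap would be 1.8 kcal/mol; a step past the span's end nearer the median may still be inside the margin, which goes by the longer side.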